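`CC(=O)OC[N+:10](=[CH2:2])[CH-:3]/[CH:1]=[CH:5]\[CH3:4]`

At the reacting atoms of the ylide, the drawing shows a methylene end on N10 and a methyl group on C5: `CC(=O)OC[N+:10](=[CH2:2])[CH-:3]/[CH:1]=[CH:5]\[CH3:4]>>CC(=O)OC[N:10]([CH3:2])/[CH:3]=[CH:1]\[CH:5]=[CH2:4]`. The step drawn here, read from left to right, is a [1,6] shift of hydrogen from a methyl group, cis to the dipole on the far carbon of the vinyl group, to the methylene end of a vinyl azomethine ylide, giving an N-methyl-1-aminodiene.

On the reactant side, C2 is the methylene carbon that receives the hydrogen. It has two hydrogens of its own and is joined to N10 by a double bond. C4 is the methyl carbon that gives up the hydrogen, and H4 is one of its three hydrogens. The reactant is neutral overall, with a formal positive charge on N10 and a formal negative charge on C3. N10 also bears an acetoxymethyl group. The C1-C5 double bond is drawn cis, with C3 and C4 on the same side of it.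

The product carries no formal charge on any atom. H4-C2 is the new bond, which makes C2 a methyl group on N10, and N10-C2 drops to a single bond. H4-C4 is gone, which leaves C4 as the terminal methylene of the diene, and C4-C5 rises to a double bond. C5-C1 drops to a single bond, and C1-C3 rises to a double bond. This new double bond is drawn cis, with N10 and C5 on the same side of it.

In this class one molecule becomes another; the two reaction energies told here are taken between the reactant and the product, each at its lowest located minimum, as the product side's energy less the reactant side's; geometries, harmonic frequencies and energies are all computed at B3LYP-D3(BJ)/def2-SVP in the gas phase. This step has an electronic reaction energy of -27.4 kcal/mol; with zero-point energy it stands at -26.2 kcal/mol: a correction of +1.2 kcal/mol. Every vibration keeps some energy even at absolute zero, its zero-point energy, and the correction is the change of that energy; no molecule is gained or lost here, so the correction reflects stiffer or softer vibrations, not more or fewer of them. Leaving the class aside and counting all 17,607 computed steps in which one molecule becomes another, none larger than 26 non-hydrogen atoms, the median of the corrections is 0.0 kcal/mol and four in five fall between -0.9 kcal/mol and +1.9 kcal/mol; a step of an unknown class can go by the rule by the count of molecules: its electronic reaction energy alone, with a margin of 1.9 kcal/mol. For the 127 steps counted in this class alone the correction has a median of +1.0 kcal/mol and spans +0.6 kcal/mol to +1.6 kcal/mol in four cases of five; the step told here stands inside that range. The class's own rule puts the reaction energy with zero-point energy of a further step of the class at its electronic reaction energy plus 1.0 kcal/mol, margin 0.6 kcal/mol (how far that range reaches from its median: at least four in five of the counted steps stay within that margin); such a margin covers the correction alone and says nothing of how accurate either reaction energy is; this class's margin exceeds half of its median correction (0.6 kcal/mol against 1.0 kcal/mol): four in five counted steps are corrected the same way, by anything from +0.6 kcal/mol to +1.6 kcal/mol, so the class's rule gives the sign rather than the amount. On this step the rule by the count of molecules adds nothing: -27.4 kcal/mol against -26.2 kcal/mol computed, 1.2 kcal/mol apart, inside the count's margin of 1.9 kcal/mol. With the class's median instead, -27.4 kcal/mol plus 1.0 kcal/mol makes -26.4 kcal/mol, 0.2 kcal/mol away from the computed -26.2 kcal/mol, inside the class's margin of 0.6 kcal/mol; here the class's rule comes nearer.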